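`CC(C)(C)[C@:1]1(C)[CH:2]=[CH:7][O:5]1>>CC(C)(C)/[C:1](C)=[CH:2]/[CH:7]=[O:5]`

`COc1ccc([C@:1]2(C)[CH:2]=[CH:7][O:5]2)cc1>>COc1ccc(/[C:1](C)=[CH:2]/[CH:7]=[O:5])cc1`

The two reactions drawn here belong to one class: read from left to right, each is a four-electron ring opening of a 2H-oxete.

Swap one group and you have the other molecule: the tert-butyl member carries a tert-butyl group on C1, and the 4-methoxyphenyl member carries a 4-methoxyphenyl group on that same carbon. The rest of the drawing is common to both. Each starting molecule is a ring of four atoms, three carbons and one oxygen, with a carbon-carbon double bond inside the ring. Going round it, C1 is bonded to C2, C2 to C7, C7 to O5, and O5 back to C1. C1 is the saturated ring carbon, and it holds a methyl group as well as the changed group. C2 and C7 each hold one hydrogen. In both reactions O5-C1 breaks and the ring opens; no new bond forms between atoms that were apart. The bonds along the chain then shift: C2-C1 rises to a double bond, C7-C2 drops to a single bond, and O5-C7 rises to a double bond. The changed group stands directly on C1, one end of the breaking bond. In the 4-methoxyphenyl member, the methoxy group sits on the benzene ring position opposite the bond to C1. Each product is an open-chain unsaturated aldehyde, with C7 as the aldehyde carbon.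

Every barrier below is an electronic energy in the gas phase; the two barriers have the same kind of zero: the reactant at its lowest located minimum; one set of geometries, from B3LYP-D3(BJ)/def2-SVP, serves both levels; at 1.0 kcal/mol or less a gap counts as too close to call. At B3LYP-D3(BJ)/def2-SVP the calculation gives 23.9 kcal/mol for the tert-butyl member and 16.8 kcal/mol for the 4-methoxyphenyl member; between the two lies a gap of 7.1 kcal/mol, the 4-methoxyphenyl member being the lower. The tert-butyl member's barrier stands at 27.5 kcal/mol and the 4-methoxyphenyl member's at 21.3 kcal/mol at ωB97M-V/def2-TZVP; the 4-methoxyphenyl member's is the lower by 6.2 kcal/mol. The tert-butyl member's barrier moves by +3.6 kcal/mol from B3LYP-D3(BJ)/def2-SVP to ωB97M-V/def2-TZVP, the 4-methoxyphenyl member's by +4.5 kcal/mol; with its sign, as the 4-methoxyphenyl member's barrier less the tert-butyl member's, the gap reads -7.1 kcal/mol and then -6.2 kcal/mol: a move of 0.9 kcal/mol. Among 368 counted pairs that 264 reactions of the class form, the median size of a barrier's move is 3.5 kcal/mol, that of a gap's move 0.3 kcal/mol; 1.5 kcal/mol or less is the move of eight gaps in ten; among the 296 pairs with a called gap at B3LYP-D3(BJ)/def2-SVP the order is the same at ωB97M-V/def2-TZVP for 279, the other way round for none and too close to call for 17; this pair is one of those counted. With a further pair of the class in view, the estimate of the gap at ωB97M-V/def2-TZVP is the gap at B3LYP-D3(BJ)/def2-SVP, to within 1.5 kcal/mol in eight cases of ten; a single barrier is another matter: its median move, 3.5 kcal/mol, is at least twice the gap's, 0.3 kcal/mol; these numbers leave aside how near either level comes to the truth. Worked on this pair: a move of 0.9 kcal/mol, within the allowance of 1.5 kcal/mol; the 4-methoxyphenyl member has the lower barrier at B3LYP-D3(BJ)/def2-SVP and at ωB97M-V/def2-TZVP alike: the order holds.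

How often such an estimate holds was counted on some computed cases of the class; for further cases it may hold less often.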